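Let us write the bonds to be made and broken beside the drawing: `C/[CH:8]=[CH:2]/[CH:5]=[CH:3]\[C:9](Cc1ccccc1)=[C:1]=O>>C[C@H:8]1[CH:2]=[CH:5][CH:3]=[C:9](Cc2ccccc2)[C:1]1=O`. C1-C8 forms, joining the ketene carbon C1 to C8, the carbon that carries the methyl group. C1-C9 drops to a single bond, and C2-C8 and C3-C5 drop to single bonds as well. C9-C3 rises to a double bond, and C5-C2 rises to a double bond. The carbon-oxygen double bond stands on both sides of the arrow, and the benzyl group stays on C9. The product as drawn has a six-membered carbon ring. As drawn, from left to right, this step is a six-electron ring closure of a dienylketene to a cyclohexa-2,4-dienone.

Now we have two ends on the board and a saddle point between them, and we can ask some plain questions. How high is that saddle point? When somebody quotes "the barrier" of this step, which number do they mean? Does the number move as we go from one kind of energy to the next, and which way? And where does the step end up?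

Before we write any energy, we agree on our convention: unless something else is named, an energy here is an electronic energy at ωB97M-V/def2-TZVP on geometries from B3LYP-D3(BJ)/def2-SVP in the gas phase, and a barrier is counted from the minimum at the reactant end of the path. For this step, the calculation gives a barrier of 9.2 kcal/mol in electronic energy above the minimum at the reactant end of the path at ωB97M-V/def2-TZVP//B3LYP-D3(BJ)/def2-SVP in the gas phase. Now we walk through the kinds of energy one at a time, keeping the same saddle point and the same two ends in view.

Next on the whiteboard stands a barrier of 9.0 kcal/mol in electronic energy with zero-point energy above the minimum at the reactant end of the path at ωB97M-V/def2-TZVP//B3LYP-D3(BJ)/def2-SVP in the gas phase.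

What about enthalpy? The enthalpy of activation is the difference in enthalpy between the saddle point and the reactant minimum, with zero-point and thermal energy included. For our saddle point we write a barrier of 8.3 kcal/mol in enthalpy above the minimum at the reactant end of the path at ωB97M-V/def2-TZVP//B3LYP-D3(BJ)/def2-SVP in the gas phase.

Then comes free energy, where the calculation places a barrier of 9.6 kcal/mol in free energy (harmonic, 1 atm) above the minimum at the reactant end of the path at ωB97M-V/def2-TZVP//B3LYP-D3(BJ)/def2-SVP in the gas phase. Two choices remain inside that quantity, and we take them in turn. We change the treatment of the low modes, and the board now carries a barrier of 9.6 kcal/mol in free energy (low modes after Grimme, 1 atm) above the minimum at the reactant end of the path at ωB97M-V/def2-TZVP//B3LYP-D3(BJ)/def2-SVP in the gas phase. We go back to the harmonic modes and change the standard state, which brings us to a barrier of 9.6 kcal/mol in free energy (harmonic, 1 M) above the minimum at the reactant end of the path at ωB97M-V/def2-TZVP//B3LYP-D3(BJ)/def2-SVP in the gas phase. Making both changes at once gives a barrier of 9.6 kcal/mol in free energy (low modes after Grimme, 1 M) above the minimum at the reactant end of the path at ωB97M-V/def2-TZVP//B3LYP-D3(BJ)/def2-SVP in the gas phase.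

One question is left: where does the step lead? The step has a -31.2 kcal/mol reaction energy in electronic energy between the minima at the two ends of the path at ωB97M-V/def2-TZVP//B3LYP-D3(BJ)/def2-SVP in the gas phase. The same step has a -31.4 kcal/mol reaction energy in electronic energy between the minima at the two ends of the path at B3LYP-D3(BJ)/def2-SVP in the gas phase.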